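New bonds in `C[N+:1](=[CH2:3])[N-:5]C(=O)C(F)(F)F.C/[CH:8]=[CH:9]\CC#N>>C[N:1]1[CH2:3][C@@H:8](C)[C@@H:9](CC#N)[N:5]1C(=O)C(F)(F)F`: C3-C8 forms and N5-C9 forms. Two double bonds are gone: C3-N1 drops to a single bond, and C8-C9 drops to a single bond.

The step drawn here, read from left to right, is a 1,3-dipolar cycloaddition of an azomethine imine to an alkene.

Left side, the azomethine imine `[CH2:3]=[N+:1](C)[N-:5]C(=O)C(F)(F)F`: its reacting chain runs C3, N1, N5. C3 is a methylene end, double-bonded to N1. N1 carries a methyl group and the formal positive charge. N5 is single-bonded to N1 and carries the formal negative charge, along with a trifluoroacetyl group attached through its carbonyl carbon.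

Also on the left, the alkene `C/[CH:8]=[CH:9]\CC#N`: an open chain with the double bond between C8 and C9. C8 carries a methyl group and one hydrogen. C9 carries one hydrogen and a cyanomethyl group, in which a methylene links C9 to the cyano group. The alkene is drawn cis, with the methyl group and the cyanomethyl group on the same side of the double bond.

Right side, a single neutral molecule, `C[C@@H:8]1[CH2:3][N:1](C)[N:5](C(=O)C(F)(F)F)[C@@H:9]1CC#N`: a saturated five-membered ring running N1, C3, C8, C9, N5 and closing on N1. The formal charges on N1 and N5 are gone. C3 is a ring methylene between N1 and C8. C8 and C9 are neighbouring stereocentres, each drawn with a defined configuration.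

Reaction energies are differences between the separate, relaxed molecules of the two sides; only the level of the energy changes: the geometries are those of B3LYP-D3(BJ)/def2-SVP; all energies are electronic energies in the gas phase. At B3LYP-D3(BJ)/def2-SVP this step's reaction energy is -45.8 kcal/mol; at ωB97M-V/def2-TZVP it is -46.4 kcal/mol: a shift of -0.6 kcal/mol. Among the 238 steps counted for this class, the shift has a median of -1.9 kcal/mol, eight of ten from -2.9 kcal/mol to -0.7 kcal/mol; this step, one of those counted, lies over that span. For a further step in this class, the estimate of the reaction energy at ωB97M-V/def2-TZVP is the value at B3LYP-D3(BJ)/def2-SVP less 1.9 kcal/mol; the margin is 1.2 kcal/mol, that span's farthest reach from its median; the margin is on the shift between the two levels alone, not on how accurate either level is. On this step: -45.8 kcal/mol less 1.9 kcal/mol gives -47.7 kcal/mol, where ωB97M-V/def2-TZVP gives -46.4 kcal/mol, 1.3 kcal/mol away, outside the margin.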